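Which bonds have to be made, and which broken, in `F[C:2](COC/[CH:5]=[CH:6]/[CH:4]=[CH2:8])=[CH2:3]>>F[C@@:2]12COC[C@@H:5]1[CH:6]=[CH:4][CH2:8][CH2:3]2`? C8-C3 forms and C5-C2 forms, and no bond is severed outright. The other changes lie in the drawn double bonds: C4-C6 rises to a double bond, while C8-C4, C6-C5 and C3-C2 each drops to a single bond. The step drawn here, read from left to right, is an intramolecular Diels-Alder reaction. The fluorine stays on C2, and a chain of a methylene, the oxygen and a second methylene ties C2 to C5. The product has a six-membered carbocycle and a five-membered ring that holds the oxygen.

What has to be known before any number can be weighed? To begin with, where the structures come from. The saddle point and the minima on both sides were optimised at B3LYP-D3(BJ)/def2-SVP, and every other level here is a single point on those structures. At the saddle point the ring fusion is cis. Two questions stay open: how high is the barrier, and how much does that figure depend on the level?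

One convention comes before any energy: the setting, unless another is named: electronic energy, B3LYP-D3(BJ)/def2-SVP, the gas phase, with a barrier measured from the reactant at its lowest located minimum. The reactant faces a 21.1 kcal/mol barrier at B3LYP-D3(BJ)/def2-SVP in the gas phase, in electronic energy, above the reactant at its lowest located minimum. The whole step comes out with a reaction energy of -37.6 kcal/mol at B3LYP-D3(BJ)/def2-SVP in the gas phase, in electronic energy, between the reactant and the product, each at its lowest located minimum.

Can one level be taken at its word? The test is to ask others about these same structures, beginning with those whose names carry the same basis set. What does PBE0-D3(BJ)/def2-SVP assign? On the same geometries the reactant faces a 19.1 kcal/mol barrier at PBE0-D3(BJ)/def2-SVP//B3LYP-D3(BJ)/def2-SVP in the gas phase, in electronic energy, above the reactant at its lowest located minimum. For the whole step it gives a reaction energy of -47.6 kcal/mol at PBE0-D3(BJ)/def2-SVP//B3LYP-D3(BJ)/def2-SVP in the gas phase, in electronic energy, between the reactant and the product, each at its lowest located minimum. With B3LYP-D3(BJ)/def2-SVP as the reference, PBE0-D3(BJ)/def2-SVP//B3LYP-D3(BJ)/def2-SVP gives a barrier, counted from the reactant at its lowest located minimum, that is 2.0 kcal/mol lower, in electronic energy in the gas phase.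

And ωB97X-D/def2-SVP? Here the saddle point stands at a 24.9 kcal/mol barrier at ωB97X-D/def2-SVP//B3LYP-D3(BJ)/def2-SVP in the gas phase, in electronic energy, above the reactant at its lowest located minimum. The step as a whole has a reaction energy of -45.6 kcal/mol at ωB97X-D/def2-SVP//B3LYP-D3(BJ)/def2-SVP in the gas phase, in electronic energy, between the reactant and the product, each at its lowest located minimum. With B3LYP-D3(BJ)/def2-SVP as the reference, ωB97X-D/def2-SVP//B3LYP-D3(BJ)/def2-SVP gives a barrier, counted from the reactant at its lowest located minimum, that is 3.8 kcal/mol higher, in electronic energy in the gas phase.

Two levels with other basis sets remain. What does B3LYP/6-31G(d) say? The calculation arrives at a 25.5 kcal/mol barrier at B3LYP/6-31G(d)//B3LYP-D3(BJ)/def2-SVP in the gas phase, in electronic energy, above the reactant at its lowest located minimum. Its figure for the whole step is a reaction energy of -34.3 kcal/mol at B3LYP/6-31G(d)//B3LYP-D3(BJ)/def2-SVP in the gas phase, in electronic energy, between the reactant and the product, each at its lowest located minimum. With B3LYP-D3(BJ)/def2-SVP as the reference, B3LYP/6-31G(d)//B3LYP-D3(BJ)/def2-SVP gives a barrier, counted from the reactant at its lowest located minimum, that is 4.4 kcal/mol higher, in electronic energy in the gas phase.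

That leaves M06-2X/6-311+G(d,p): what does it assign to this saddle point? The answer is a 23.5 kcal/mol barrier at M06-2X/6-311+G(d,p)//B3LYP-D3(BJ)/def2-SVP in the gas phase, in electronic energy, above the reactant at its lowest located minimum. Beside it stands a reaction energy of -40.5 kcal/mol at M06-2X/6-311+G(d,p)//B3LYP-D3(BJ)/def2-SVP in the gas phase, in electronic energy, between the reactant and the product, each at its lowest located minimum. With B3LYP-D3(BJ)/def2-SVP as the reference, M06-2X/6-311+G(d,p)//B3LYP-D3(BJ)/def2-SVP gives a barrier, counted from the reactant at its lowest located minimum, that is 2.4 kcal/mol higher, in electronic energy in the gas phase.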